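`CCO[CH2:2][C:4][Cl:8]`

The bonds that have to change are H2-C4, which must be made, and H2-C2, which must be broken, in `CCO[CH2:2][C:4][Cl:8]>>CCO/[CH:2]=[CH:4]\[Cl:8]`. As drawn, from left to right, this step is a 1,2-shift of hydrogen in a singlet carbene. The reactant is a carbene in which C4 has two bonds, one to C2 and one to Cl8, and carries no hydrogen. Its neighbour C2 bears H2, a second hydrogen and the oxygen of an ethoxy group, and a single bond joins it to C4. The product is an alkene in which C2-C4 rises to a double bond. C2 there carries the ethoxy oxygen and one hydrogen, and C4 carries the former H2 beside Cl8. The double bond is drawn with the ethoxy group and Cl8 on the same side. Reaction energies are differences between the reactant and the product, each at its lowest located minimum; one set of geometries, optimised at B3LYP-D3(BJ)/def2-SVP, serves both levels; the energies are electronic, in the gas phase. At B3LYP-D3(BJ)/def2-SVP this step's reaction energy is -62.8 kcal/mol; at B3LYP-D3(BJ)/def2-TZVP it is -61.2 kcal/mol; the shift is +1.6 kcal/mol. Over 117 counted steps of this class, the median shift is +1.5 kcal/mol and eight of ten fall between +0.7 kcal/mol and +2.2 kcal/mol; among those counted, this step lies inside that span. For a further step of this class, add 1.5 kcal/mol to its reaction energy at B3LYP-D3(BJ)/def2-SVP to estimate the one at B3LYP-D3(BJ)/def2-TZVP, usually to within 0.8 kcal/mol, that span's farthest reach from its median; that margin is on the change of level alone. Worked on this step, -62.8 kcal/mol plus 1.5 kcal/mol makes -61.3 kcal/mol; the calculation at B3LYP-D3(BJ)/def2-TZVP has -61.2 kcal/mol; the difference, 0.1 kcal/mol, is inside the margin.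

How often such an estimate holds was counted on some computed cases of the class; for further cases it may hold less often.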